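`CC(C)/[CH:5]=[S+:9]/[O-:2].CC(C)(C)[C:7]#[CH:4]>>CC(C)[C@H:5]1[S:9][O:2][CH:4]=[C:7]1C(C)(C)C`

`CC(C)/[CH:5]=[S+:9]/[O-:2].Fc1ccccc1[C:7]#[CH:4]>>CC(C)[C@H:5]1[S:9][O:2][CH:4]=[C:7]1c1ccccc1F`

The two reactions drawn here belong to one class: read from left to right, each is a 1,3-dipolar cycloaddition of a sulfine (a thiocarbonyl oxide) to an alkyne.

The single change between the two structures is the group on C7: the tert-butyl member carries a tert-butyl group there, and the 2-fluorophenyl member carries a benzene ring with a fluorine on the ring carbon next to the one bonded to C7. The sulfine partner is one molecule in both reactions. Its C5 holds a hydrogen and an isopropyl group and is double-bonded to S9, which bears a formal positive charge; S9 is bonded to O2, which bears a formal negative charge. The alkyne partner has its triple bond between C7 and C4, and C4 is the end carbon, with a hydrogen on it. In both reactions two new bonds form, C5-C7 and O2-C4, and no bond breaks as drawn. C5-S9 drops to a single bond, and C7-C4 is a double bond in the product. The changed group stands directly on C7, an atom that gains a bond. Each product is a neutral ring of five atoms, running C5, S9, O2, C4, C7, with sulfur bonded to oxygen and C5 a stereocentre carrying the isopropyl group. The tert-butyl member's product has its tert-butyl group on the ring carbon C7, and the 2-fluorophenyl member's product has its 2-fluorophenyl group there.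

The zero of both barriers is the separated molecules; both kinds of energy are asked on one set of geometries, optimised at B3LYP-D3(BJ)/def2-SVP, with the harmonic frequencies from there; a gap is called only where it is larger than 1.0 kcal/mol; the level and the medium stay the same throughout: B3LYP-D3(BJ)/def2-SVP, in the gas phase; 298.15 K and 1 atm, ideal gas, are the conditions of the free energies; two freely moving molecules have become one body at the saddle point, which trades translation and rotation for vibration, and the free energy counts this trade where the electronic energy does not.

For the tert-butyl member the barrier in electronic energy is 14.9 kcal/mol, for the 2-fluorophenyl member it is 8.9 kcal/mol: the two lie 6.0 kcal/mol apart, and the 2-fluorophenyl member has the lower barrier.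

The tert-butyl member's barrier stands at 28.8 kcal/mol and the 2-fluorophenyl member's at 22.7 kcal/mol in free energy; the gap is 6.1 kcal/mol, and the lower barrier is the 2-fluorophenyl member's.

Between electronic energy and free energy the two barriers move by +13.9 kcal/mol (the tert-butyl member) and +13.8 kcal/mol (the 2-fluorophenyl member); the 2-fluorophenyl member's barrier less the tert-butyl member's makes a gap of -6.0 kcal/mol before the change and of -6.1 kcal/mol after, a move of 0.1 kcal/mol.

Across 562 counted pairs of 457 reactions in this class, a barrier's move has a median size of 13.5 kcal/mol, a gap's move one of 0.4 kcal/mol, and eight of ten gaps move by no more than 0.7 kcal/mol; among the 276 pairs with a called gap in electronic energy the order is the same in free energy for 221, the other way round for none and too close to call for 55; this pair is one of those counted.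

With a further pair of the class in view, the gap in free energy is usually found within 0.7 kcal/mol of the gap in electronic energy; the barriers themselves move at least twice as far: 13.5 kcal/mol in the median against 0.4 kcal/mol; these numbers leave aside how near the harmonic treatment comes to the truth.

The gap of this pair moves by 0.1 kcal/mol, which lies within the 0.7 kcal/mol of eight in ten; the order of the two holds, with the 2-fluorophenyl member the lower in electronic energy as in free energy.

How often such an estimate holds was counted on some computed cases of the class; for further cases it may hold less often.

Oxidised sulfur needs a larger basis than def2-SVP. Outside that comparison, on the same geometries, the more reliable ωB97M-V/def2-TZVP gives electronic barriers of 25.9 kcal/mol for the tert-butyl member and 20.7 kcal/mol for the 2-fluorophenyl member.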